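I start with the groups. In the diene `[CH2:2]=[CH:1]/[CH:3]=[CH:4]\OC` a methoxy group sits on C4, and C2 is a plain methylene end. In the other molecule, `N#C/[CH:6]=[CH:7]/Cl`, the cyano group sits on C6 and the chlorine on C7. C2-C7 forms and C4-C6 forms. That gives a six-membered ring in `CO[C@H:4]1[CH:3]=[CH:1][CH2:2][C@H:7](Cl)[C@H:6]1C#N`, with methoxy and cyano on neighbouring carbons. C1-C3 rises to a double bond, while C1-C2, C3-C4 and C6-C7 drop to single bonds. The transition state has the exo shape.

How high should the climb be? The forecaster reasoned that the methoxy group pushes the diene up in energy and that the cyano group pulls its partner down. It thought that this pairing should make the reaction easy. The forecaster judged that the chlorine and the cis placement of the methoxy group would slow things somewhat. For the reaction energy it reasoned that two pi bonds become two sigma bonds, so the value should be strongly negative. It expected the substituents around the new ring to take a bit of that back.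

I need a convention now: what follows is electronic energy at ωB97M-V/def2-TZVP on geometries from B3LYP-D3(BJ)/def2-SVP in the gas phase wherever nothing else is named, with each barrier counted from the separated molecules. The saddle point then shows a barrier in electronic energy above the separated molecules at ωB97M-V/def2-TZVP//B3LYP-D3(BJ)/def2-SVP in the gas phase that comes to 21.4 kcal/mol. On the climb, the blind forecast of 18.0 kcal/mol for the barrier in electronic energy above the separated molecules at ωB97M-V/def2-TZVP//B3LYP-D3(BJ)/def2-SVP in the gas phase was 3.4 kcal/mol too low. The product side gives a reaction energy of -45.3 kcal/mol in electronic energy between the separate, relaxed molecules of the two sides at ωB97M-V/def2-TZVP//B3LYP-D3(BJ)/def2-SVP in the gas phase. The blind forecast of -39.0 kcal/mol for the reaction energy in electronic energy between the separate, relaxed molecules of the two sides at ωB97M-V/def2-TZVP//B3LYP-D3(BJ)/def2-SVP in the gas phase was 6.3 kcal/mol too high.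

Now I change the kind of energy, one step at a time. Zero-point energy comes next: going from electronic energy to electronic energy with zero-point energy at B3LYP-D3(BJ)/def2-SVP in the gas phase raises the barrier, counted from the separated molecules, by 1.8 kcal/mol. Then the thermal part: going from electronic energy to enthalpy at B3LYP-D3(BJ)/def2-SVP in the gas phase moves the barrier, counted from the separated molecules, by 0.9 kcal/mol, which counts as about the same. Then the free energy: going from electronic energy to free energy (harmonic, 1 atm) at B3LYP-D3(BJ)/def2-SVP in the gas phase raises the barrier, counted from the separated molecules, by 15.6 kcal/mol. That leaves me with a barrier in free energy (harmonic, 1 atm) above the separated molecules at ωB97M-V/def2-TZVP//B3LYP-D3(BJ)/def2-SVP in the gas phase that comes to 37.0 kcal/mol.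

What about soft vibrations? In the treatment after Grimme each vibration's entropy lies between that of a harmonic oscillator and that of a free rotor, closer to the rotor the softer the vibration, while zero-point energy and enthalpy stay harmonic. With it I get a barrier in free energy (low modes after Grimme, 1 atm) above the separated molecules at ωB97M-V/def2-TZVP//B3LYP-D3(BJ)/def2-SVP in the gas phase that comes to 37.1 kcal/mol. I change the standard state as well and arrive at a barrier in free energy (low modes after Grimme, 1 M) above the separated molecules at ωB97M-V/def2-TZVP//B3LYP-D3(BJ)/def2-SVP in the gas phase that comes to 35.2 kcal/mol.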